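The forecaster had the structures of the step before it, the bonds that change, the level and the medium, and it had no number from the calculation. The step as drawn is `O=[C:5](C1CN(Cc2ccc(-c3nc4cc(Cc5ccccc5)cnc4s3)c(F)c2)C1)[O-:7].C=C[CH2:4][Br:1]>>C=C[CH2:4][O:7][C:5](=O)C1CN(Cc2ccc(-c3nc4cc(Cc5ccccc5)cnc4s3)c(F)c2)C1.[Br-:1]`. The step drawn here, read from left to right, is a displacement of halide from an alkyl halide by a carboxylate. In the substrate the negative charge stands on O7 of the carboxylate group on C5, and that group is attached to a four-membered ring with one nitrogen atom. In the allyl bromide C4 is a methylene carbon bonded to Br1 and to the vinyl group. O7-C4 forms and C4-Br1 breaks.

The forecaster reasoned that an anion without solvent would be strongly nucleophilic. It judged a carboxylate to be a fairly weak, delocalised nucleophile, but it expected bromide to be a good leaving group. The vinyl group was thought to help a little at C4, and the forecaster expected a somewhat reduced barrier relative to a simple primary bromide. The forecaster assumed that part of the attraction between the partners would be spent in their contact before the climb. A small positive free energy correction should come on top of the electronic climb. The step should be clearly exothermic, so the transition state should lie somewhat early on the leaving side. The forecaster expected C4-Br1 to be stretched at the transition state, and it expected O7-C4 to remain long beside its final length.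

OrbMol v2 mimics ωB97M-V/def2-TZVPD; it is a neural network potential and no DFT calculation; only one starting conformer was followed. The setting, unless another is named: free energy (low modes after Grimme, 1 atm), OrbMol v2, the gas phase, with a barrier measured from the complex of the two partners. The calculation arrives at a barrier of 12.6 kcal/mol, and the blind forecast of 12.0 kcal/mol for the barrier turned out 0.6 kcal/mol too low, which counts as a hit.

Turning to the bonds, the bond orders are of Wiberg's kind from GFN2-xTB and the charges are GFN2-xTB charges, on the potential's geometries. The carboxylate's C5-O7 bond has a bond order of 1.40 for C5-O7 at the transition state. On the charges, the substrate has given up charge at the transition state, and the allyl bromide has taken up charge at the transition state.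

Now the O7-C4 bond. In the product the optimised structure has an O7-C4 distance of 1.45 Å at the product end of the path. The saddle point shows an O7-C4 distance of 2.09 Å at the transition state, and the forecast of 2.02 Å for O7-C4 turned out 0.07 Å too short, which counts as a hit. That contact carries a bond order of 0.28 for O7-C4.

The leaving side remains. The calculation assigns a bond order of 0.49 for C4-Br1. In the reactant the computed structure has a C4-Br1 distance of 1.99 Å at the reactant end of the path. The transition state itself has a C4-Br1 distance of 2.43 Å at the transition state, and the forecast of 2.32 Å for C4-Br1 turned out 0.11 Å too short, which counts as a hit.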